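Which bonds have to be made and broken in `N#Cc1ccc(-c2cccc([C:9]3=[CH:5][C:10](=[O:4])[C:8](=[O:6])[O:3]3)c2)cc1>>N#Cc1ccc(-c2cccc([C:9]([CH:5]=[C:10]=[O:4])=[O:3])c2)cc1.[C-:8]#[O+:6]`?

The step drawn here, read from left to right, is a loss of carbon monoxide from a furan-2,3-dione to an alpha-oxoketene. Two bonds break, O3-C8 and C8-C10, and every bonded pair of atoms in the products is already a bonded pair in the reactant. Both broken bonds end at C8. The reactant holds a five-membered ring of O3, C9, C5, C10 and C8, with O3 as its only oxygen. C8 and C10 are neighbouring carbonyl carbons, C8 carrying O6 and C10 carrying O4. C5 carries one hydrogen and a double bond to C9. C9 carries the ring oxygen O3 and an aryl group: a benzene ring that has, meta to C9, a second benzene ring with a cyano group para to the link between the two.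

With its two ring bonds broken, C8 departs along with O6 as carbon monoxide, drawn with a triple bond, a formal minus charge on C8 and a formal plus charge on O6. The remaining chain is open: O3-C9 rises to a double bond, and C9 is a ketone carbon bearing the aryl group. C5-C9 drops to a single bond, and C10-C5 rises to a double bond. C10 now stands between C5 and O4 as the ketene carbon.

Barriers are heights above the reactant at its lowest located minimum; a solvent model enters by single points alone, on the geometries optimised in the gas phase; the level is B3LYP-D3(BJ)/def2-SVP throughout, and the kind of energy is electronic. This step's barrier stands at 28.0 kcal/mol in the gas phase and at 29.9 kcal/mol in a conductor-like polarizable continuum model of toluene, and the shift is +1.9 kcal/mol. Looking at all 368 counted steps of this class, the same change of medium shifts the barrier by +1.7 kcal/mol in the median, and by +0.9 kcal/mol to +2.0 kcal/mol in eight of ten; this step belongs to those counted and lies within that span. Should a further step of the class come up, the estimate of the barrier in the conductor-like model of toluene is the value in the gas phase plus 1.7 kcal/mol, in most cases within 0.8 kcal/mol, the farthest that the span runs from its median; the margin takes up the spread of the shift: how near a continuum model comes to a real solvent is another matter. Taking this step as the case, 28.0 kcal/mol plus 1.7 kcal/mol is 29.7 kcal/mol, while the conductor-like model of toluene gives 29.9 kcal/mol, so that 0.2 kcal/mol lies between the two, inside the margin; had nothing been added, 1.9 kcal/mol would lie between the two.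

How often such an estimate holds was counted on some computed cases of the class; for further cases it may hold less often.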